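`CO[C:8]1=[C:6](C=O)[C@H:9]2CC[C@@H:7]1[C:5]2=[O:4]>>CO[C:8]1=[CH:7]CC[CH:9]=[C:6]1C=O.[C-:5]#[O+:4]`

`CO[C:8]1=[C:6](c2ccccn2)[C@H:9]2CC[C@@H:7]1[C:5]2=[O:4]>>CO[C:8]1=[CH:7]CC[CH:9]=[C:6]1c1ccccn1.[C-:5]#[O+:4]`

One class holds both reactions shown: taken from left to right as drawn, either one is a cheletropic loss of carbon monoxide from a cyclic ketone to a diene.

The formyl member and the 2-pyridyl member share one bicyclic ketone frame on the left-hand side. Its bridgehead carbons C7 and C9 are joined by three bridges: the carbonyl carbon C5 alone, a pair of methylene groups, and the double bond C6-C8, with a methoxy group on C8. The right-hand side of each reaction holds two molecules: carbon monoxide, made up of C5 and O4, and a six-membered ring diene. In both reactions the right-hand side has neither C9-C5 nor C7-C5. C9-C6 rises to a double bond, and C8-C7 rises to a double bond. C6-C8 drops to a single bond, and it links the two new double bonds of the diene. C5-O4 rises to a triple bond. The one group changed from member to member is the substituent on C6: a formyl group in the formyl member, and in the 2-pyridyl member a pyridine ring bound through the carbon next to its nitrogen. On the left-hand side this group stands directly on C6, an atom whose bonds change, and C6 is next to the bridgehead C9, which carries C5. On the right-hand side the group stands on the same atom, now an inner carbon of the diene, between C9 and C8.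

The four numbers rest on the structures optimised at B3LYP-D3(BJ)/def2-SVP; gas phase and electronic energy are common to the four reaction energies; a reaction energy is, for both members, the difference between the separate, relaxed molecules of the two sides, left-hand side subtracted from right-hand side; lower means further towards the negative; at 1.0 kcal/mol or less apart, two reaction energies are too close to call.

At M06-2X/def2-TZVP, 4.8 kcal/mol is computed as the reaction energy of the formyl member, 6.6 kcal/mol as that of the 2-pyridyl member; the formyl member's reaction energy is the lower of the two, by 1.8 kcal/mol.

For the reaction energy at ωB97M-V/def2-TZVP the calculation returns 7.5 kcal/mol for the formyl member and 9.0 kcal/mol for the 2-pyridyl member; the difference comes to 1.5 kcal/mol, and the lower value belongs to the formyl member.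

Run the 2-pyridyl member's reaction forwards and the formyl member's backwards, on paper: the energy of that exchange is the 2-pyridyl member's reaction energy less the formyl member's.

The step from M06-2X/def2-TZVP to ωB97M-V/def2-TZVP changes the reaction energy of the formyl member by +2.7 kcal/mol and that of the 2-pyridyl member by +2.4 kcal/mol; the difference reads +1.8 kcal/mol at M06-2X/def2-TZVP and +1.5 kcal/mol at ωB97M-V/def2-TZVP and so changes by 0.3 kcal/mol.

The count for this class covers 320 pairs built from 264 reactions: the median sizes are 1.8 kcal/mol for the shift of a reaction energy and 0.3 kcal/mol for the change of a difference; in eight pairs out of ten the change stays at 0.5 kcal/mol or less; of 173 pairs with a lower member at M06-2X/def2-TZVP, that member is still the lower at ωB97M-V/def2-TZVP in 154, the other one in none, and the call is too close in 19; this pair was itself counted.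

For one more pair from the class, the difference at M06-2X/def2-TZVP is kept as the estimate at ωB97M-V/def2-TZVP, with 0.5 kcal/mol either way covering eight cases out of ten; of the 173 ranked pairs the ranking survives in 154; the 0.3 kcal/mol of a difference compares with 1.8 kcal/mol for a reaction energy on its own: at least double; the accuracy of either level is not what these counts test.

In this pair the difference changes by 0.3 kcal/mol, within the rule's 0.5 kcal/mol; the formyl member stays the lower member, at M06-2X/def2-TZVP and at ωB97M-V/def2-TZVP.

How often such an estimate holds was counted on some computed cases of the class; for further cases it may hold less often.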